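In `C/[C:1](C(=O)C(F)(F)F)=[S+:8]\[O-:7].C[C:6]#[C:5]C(F)(F)F>>C[C@@:1]1(C(=O)C(F)(F)F)[S:8][O:7][C:6](C)=[C:5]1C(F)(F)F` two bonds have to be made, C1-C5 and O7-C6. C1 is the carbon of the sulfine and carries a methyl group and a carbonyl group with a trifluoromethyl group on it. C5 and C6 are the two ends of the alkyne: C5 bears a trifluoromethyl group, C6 a methyl group. C1-S8 drops to a single bond. C5-C6 is a triple bond in `C[C:6]#[C:5]C(F)(F)F` and a double bond in `C[C:6]1=[C:5](C(F)(F)F)[C@:1](C)(C(=O)C(F)(F)F)[S:8][O:7]1`, whose ring holds the atoms C1, S8, O7, C6 and C5.

The step drawn here, read from left to right, is a 1,3-dipolar cycloaddition of a sulfine (a thiocarbonyl oxide) to an alkyne. This sulfine has two forms, and this step starts from the one with the larger group on carbon across from the oxygen; its barrier and reaction energy count from that form alone.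

Where do the structures come from? The saddle point and the minima on both sides were optimised at B3LYP-D3(BJ)/def2-SVP, and every other level here is a single point on those structures. At the saddle point the reacting atoms form a ring of five atoms, and the carbonyl group on C1 is s-trans.

What does a change of level do to the barrier of this step, and how high is the barrier at each level? The setting, unless another is named: electronic energy, B3LYP-D3(BJ)/def2-SVP, the gas phase, with a barrier measured from the separated molecules.

Three single points stand open. The opening one drops the dispersion correction and brings another basis set: in electronic energy in the gas phase, the change from B3LYP-D3(BJ)/def2-SVP to B3LYP/6-31G(d)//B3LYP-D3(BJ)/def2-SVP raises the barrier, counted from the separated molecules, by 9.1 kcal/mol. Next stands a level with the basis set of the geometry's own level: in electronic energy in the gas phase, the change from B3LYP-D3(BJ)/def2-SVP to ωB97X-D/def2-SVP//B3LYP-D3(BJ)/def2-SVP raises the barrier, counted from the separated molecules, by 5.8 kcal/mol. The third has another functional and another basis set: in electronic energy in the gas phase, the change from B3LYP-D3(BJ)/def2-SVP to M06-2X/def2-TZVP//B3LYP-D3(BJ)/def2-SVP raises the barrier, counted from the separated molecules, by 10.8 kcal/mol.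

How high, then, is the barrier itself? The starting point is a barrier that comes to 11.4 kcal/mol above the separated molecules, in electronic energy at B3LYP-D3(BJ)/def2-SVP in the gas phase. Next comes a barrier that comes to 20.5 kcal/mol above the separated molecules, in electronic energy at B3LYP/6-31G(d)//B3LYP-D3(BJ)/def2-SVP in the gas phase. Then the calculation has a barrier that comes to 17.2 kcal/mol above the separated molecules, in electronic energy at ωB97X-D/def2-SVP//B3LYP-D3(BJ)/def2-SVP in the gas phase. The third single point gives a barrier that comes to 22.2 kcal/mol above the separated molecules, in electronic energy at M06-2X/def2-TZVP//B3LYP-D3(BJ)/def2-SVP in the gas phase.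

What remains is the product, set against the two separate reactants. How does the step as a whole come out at each level? Again the geometry's own level opens, with a -63.9 kcal/mol reaction energy between the separate, relaxed molecules of the two sides, in electronic energy at B3LYP-D3(BJ)/def2-SVP in the gas phase. Beside it stands a -52.6 kcal/mol reaction energy between the separate, relaxed molecules of the two sides, in electronic energy at B3LYP/6-31G(d)//B3LYP-D3(BJ)/def2-SVP in the gas phase. Then comes a -69.1 kcal/mol reaction energy between the separate, relaxed molecules of the two sides, in electronic energy at ωB97X-D/def2-SVP//B3LYP-D3(BJ)/def2-SVP in the gas phase. The series closes with a -53.6 kcal/mol reaction energy between the separate, relaxed molecules of the two sides, in electronic energy at M06-2X/def2-TZVP//B3LYP-D3(BJ)/def2-SVP in the gas phase.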